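Here are the bonds we have to make and break, as drawn in `[CH2:6]=[CH:9][CH:4]=[CH2:8].c1coc(C[CH:5]=[O:2])c1>>c1coc(C[C@H:5]2[CH2:6][CH:9]=[CH:4][CH2:8][O:2]2)c1`. C6-C5 forms, joining a methylene end of the diene to the carbonyl carbon C5. C8-O2 forms, joining the other methylene end to the carbonyl oxygen O2. No bond breaks as drawn. C5-O2 drops to a single bond, C6-C9 and C4-C8 each drop to a single bond, and C9-C4 rises to a double bond. The product carries a six-membered ring of C5, C6, C9, C4, C8 and O2, and the furan ring stays as drawn on its methylene link to C5. As drawn, from left to right, this step is a hetero-Diels-Alder reaction of a diene with a heterodienophile.

We look for the saddle point and the minima on both sides at B3LYP-D3(BJ)/def2-SVP, and that is the level of the geometries. At the saddle point the reacting atoms form a ring of six atoms, and the shape is exo. Every other level we use is a single point on those geometries. That leaves us with our questions. How far does the barrier differ if we keep the functional and change the basis set? How far does it differ if we keep the basis set and change the functional? And what is the reaction energy at each level?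

Before we write any energy on the board, a word on how to read it: unless the sentence names something else, read every energy as electronic energy at B3LYP-D3(BJ)/def2-SVP in the gas phase and every barrier as measured from the separated molecules.

Let us change the basis set to begin with, holding the functional. Set against B3LYP-D3(BJ)/def2-SVP, B3LYP-D3(BJ)/def2-TZVP//B3LYP-D3(BJ)/def2-SVP raises the barrier, counted from the separated molecules, by 3.5 kcal/mol; both barriers are in electronic energy in the gas phase. Now we hold the basis set we began with and change the functional. Set against B3LYP-D3(BJ)/def2-SVP, ωB97X-D/def2-SVP//B3LYP-D3(BJ)/def2-SVP raises the barrier, counted from the separated molecules, by 3.2 kcal/mol; both barriers are in electronic energy in the gas phase.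

With the shifts on the board, we turn to the barriers themselves, in the same order, beginning from the geometry's own level. The calculation gives a 19.4 kcal/mol barrier at B3LYP-D3(BJ)/def2-SVP in the gas phase, in electronic energy, above the separated molecules. Holding the functional and changing the basis set, we write down a 22.9 kcal/mol barrier at B3LYP-D3(BJ)/def2-TZVP//B3LYP-D3(BJ)/def2-SVP in the gas phase, in electronic energy, above the separated molecules. Holding the basis set and changing the functional, we write down a 22.6 kcal/mol barrier at ωB97X-D/def2-SVP//B3LYP-D3(BJ)/def2-SVP in the gas phase, in electronic energy, above the separated molecules.

Now the two ends of the step, the separated molecules on the left and the product on the right. How far apart in energy do they lie at each level? For the geometry's own level we have a -28.0 kcal/mol reaction energy at B3LYP-D3(BJ)/def2-SVP in the gas phase, in electronic energy, between the separate, relaxed molecules of the two sides. Beside it stands a -21.9 kcal/mol reaction energy at B3LYP-D3(BJ)/def2-TZVP//B3LYP-D3(BJ)/def2-SVP in the gas phase, in electronic energy, between the separate, relaxed molecules of the two sides. The third entry on the board is a -33.9 kcal/mol reaction energy at ωB97X-D/def2-SVP//B3LYP-D3(BJ)/def2-SVP in the gas phase, in electronic energy, between the separate, relaxed molecules of the two sides. Outside that comparison, ωB97M-V/def2-TZVP, which benchmarks usually find more accurate, gives this step a barrier of 24.7 kcal/mol and a reaction energy of -29.4 kcal/mol on the same geometries.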